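`FC(F)(F)[C:5]#[N+:8][S-:1].CC[C:2](C1CC1)=[O:4]`

I need new bonds at C5 and S1 of `FC(F)(F)[C:5]#[N+:8][S-:1]`, and at C2 and O4 of `CC[C:2](C1CC1)=[O:4]`. C5 and S1 are the two ends of the dipole. C2 and O4 are the two ends of the ketone's double bond. On each route two bonds must form. C2-O4 drops to a single bond on either route. C5-N8 is drawn triple in the dipole and double on both product sides. C5 carries the trifluoromethyl group. C2 carries an ethyl group and a cyclopropyl group.

The open matter is the pairing of the ends. There are two pairings, and I write both down.

One pairing joins C5 to C2 and S1 to O4: `FC(F)(F)[C:5]#[N+:8][S-:1].CC[C:2](C1CC1)=[O:4]>>CC[C@@:2]1(C2CC2)[C:5](C(F)(F)F)=[N:8][S:1][O:4]1`. The carbon to dipole carbon path: this way round is one of two ways in which these two partners could add; calculation alone does not settle which way such partners take in an experiment. Its product is `CC[C@:2]1(C2CC2)[O:4][S:1][N:8]=[C:5]1C(F)(F)F`, and I read its ring as C2, C5, N8, S1, O4.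

The other pairing joins C5 to O4 and S1 to C2: `FC(F)(F)[C:5]#[N+:8][S-:1].CC[C:2](C1CC1)=[O:4]>>CC[C@:2]1(C2CC2)[S:1][N:8]=[C:5](C(F)(F)F)[O:4]1`. I call this one the carbon to dipole sulfur path. Its product is `CC[C@@:2]1(C2CC2)[O:4][C:5](C(F)(F)F)=[N:8][S:1]1`, and I read its ring as C2, O4, C5, N8, S1. Both rings hold the same five atoms in a different order.

I now have three questions. What do the new bonds look like at each transition state? How high is each barrier above the separated molecules? What sets the two transition states apart?

I take the carbon to dipole carbon path to its saddle point. Two atom pairs matter here: carbon to carbon, and sulfur to oxygen. The optimised structure has 2.00 Å for C5-C2 and 2.41 Å for S1-O4 at the transition state of the carbon to dipole carbon path. Distances are one measure, and bond orders are the other. Bond orders are Wiberg bond orders in the IAO basis, at B3LYP-D3(BJ)/def2-SVP. On average the two forming bonds stand at 39% of their change in bond order at the transition state of the carbon to dipole carbon path. I note that and move on.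

Next I take the carbon to dipole sulfur path to its saddle point. Here the atom pairs are carbon to oxygen, and sulfur to carbon. The calculation has 1.88 Å for C5-O4 and 2.82 Å for S1-C2 at the transition state of the carbon to dipole sulfur path. On average the two forming bonds stand at 30% of their change in bond order. I now hold both geometries.

The drawings give me connectivity and nothing on heights. I turn to the energies. Energies are given in electronic energy at ωB97M-V/def2-TZVP//B3LYP-D3(BJ)/def2-SVP in the gas phase, unless something else is named, and a barrier is counted from the separated molecules. I set the two barriers side by side. Going from the carbon to dipole carbon path to the carbon to dipole sulfur path lowers the barrier in electronic energy above the separated molecules at ωB97M-V/def2-TZVP//B3LYP-D3(BJ)/def2-SVP in the gas phase by 10.3 kcal/mol, from 16.9 kcal/mol to 6.6 kcal/mol. Between the two, the carbon to dipole sulfur path is favoured over the carbon to dipole carbon path, of the paths computed.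

Now the transition states, one question at a time. How far have the forming bonds come on each path? The mean share of their change in bond order that the two forming bonds have made at the transition state of the carbon to dipole carbon path, 39%, is larger than that at the transition state of the carbon to dipole sulfur path, 30%. Do the two forming bonds of a path keep pace with each other? The synchronicity at the transition state of the carbon to dipole carbon path, 0.85, and that at the transition state of the carbon to dipole sulfur path, 0.89, are about the same. Where do the saddle points stand along their paths? The transition state is early in both paths.

I still have the products to look at. How do the two rings compare in energy? The reaction energy in electronic energy between the separate, relaxed molecules of the two sides at ωB97M-V/def2-TZVP//B3LYP-D3(BJ)/def2-SVP in the gas phase on the carbon to dipole carbon path, -30.7 kcal/mol, is higher than that on the carbon to dipole sulfur path, -43.8 kcal/mol.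

One check remains, and I make it at the level of the geometries. How high are the two barriers there? The barrier in electronic energy above the separated molecules at B3LYP-D3(BJ)/def2-SVP in the gas phase on the carbon to dipole sulfur path, 3.7 kcal/mol, is lower than that on the carbon to dipole carbon path, 13.7 kcal/mol.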